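`[Ni:3]([CH2:2][CH2:4]c1c([C@@H]2C(=C3N(C(N)=C2C#N)C(=O)CS3)C#N)cccc1)(<-[P:6](C(C)(C)C)(C(C)(C)C)C)[Cl:1]`

Next to the metal Ni3 stand the methylene carbon C2 and, bonded to it, the carbon C4, which carries H4 and a benzene ring: `[Ni:3]([CH2:2][CH2:4]c1c([C@@H]2C(=C3N(C(N)=C2C#N)C(=O)CS3)C#N)cccc1)(<-[P:6](C(C)(C)C)(C(C)(C)C)C)[Cl:1]>>[NiH:3]<-1(<-[CH:4](c2c(cccc2)[C@H]2C(=C(N3C(SCC3=O)=C2C#N)N)C#N)=[CH2:2]1)([Cl:1])<-[P:6](C(C)(C)C)(C)C(C)(C)C`. The ligands of Ni3 at the start include di-tert-butylmethylphosphine and chloride. A neural network potential named OrbMol v2 yielded energies and coordinates. Arrows in the drawing mark ligand atoms that lend electrons to the metal, and neighbouring carbons with arrows are held side-on as one unit. The neighbouring carbon of the benzene ring bonds to a stereocentre within a six-membered ring. That ring contains a nitrogen, and the ring carbons on either side of the stereocentre each hold a nitrile group. An amino group sits on the ring carbon bonded to the nitrogen. The same nitrogen is shared with a fused five-membered ring, which also contains a sulfur atom, a methylene group and a carbonyl group. What happens here is a beta-hydride elimination at nickel. As drawn, Ni3-H4 forms while C4-H4 breaks; C4 joins Ni3 as part of the bound alkene. The drawing leaves several matters open. What contact does the metal already have with the moving hydrogen at the start? At the start H4 and C4 are held by Ni3 in an agostic contact that is not drawn. What stands across the metal from its ligands at each end of the step? At the start C2 stands across Ni3 from P6, at the end the former H4 from Cl1; forms with the ligands rearranged were not examined. Which spin state does the complex take? The complex was taken as a singlet throughout. How far has H4 travelled at each point along the path? In the first minimum C4-H4 stands at 1.23 Å, and Ni3-C4 is 2.11 Å in the first minimum. Ni3-H4 reads 1.45 Å in the transition state, against 1.61 Å in the first minimum and 1.44 Å in the second minimum. The saddle-point length of C4-H4 is left out, as the method fixes it less well. The carbon chain and the remaining contacts at the metal complete the picture of the three points. In the first minimum C2-C4 is 1.47 Å, at the saddle point 1.39 Å, in the second minimum 1.36 Å. In the first minimum Ni3-C2 is 1.88 Å, at the transition state 2.01 Å. Ni3-P6 stands at 2.20 Å at the saddle, against 2.27 Å in the first minimum and 2.15 Å in the second minimum. In the first minimum Ni3-Cl1 is 2.17 Å, at the saddle point 2.21 Å, in the second minimum 2.24 Å. The energies of the step come next. OrbMol v2 was fitted to ωB97M-V/def2-TZVPD, and a small network taught at this level on similar steps corrected the electronic energies. Electronic energies include no zero-point energy, and a hydrogen moves in this step. Energies are gas-phase electronic energy, measured from the starting form. The path crosses a saddle point 2.6 kcal/mol above the start. The path started from a single initial conformer. The end lies 1.0 kcal/mol above the start. One barrier of the step, forward or back, lies near the error of the method. Counting zero-point energy, less than one kcal/mol is left of the reverse barrier. Only this one step of the cycle was computed.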